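How high is the barrier for this step, and does the answer depend on which energy I quote?

Let us begin with the reaction as drawn, `CCC[C:8]1=[C:6](C#N)[C@H:7]2O[C@@H:5]1[CH:1]=[CH:2]2>>CCC[C:8]#[C:6]C#N.o1[cH:7][cH:2][cH:1][cH:5]1`. On the left, C8 carries the propyl group and C6 carries the cyano group, and a double bond joins these two carbons. C5 and C7 are the bridgehead carbons, linked to each other through the bridging oxygen. Between them runs a second path, through C1 and C2, which share the other double bond. C7-C6 and C5-C8 are the two bonds that break. On the right, C8 and C6 share a triple bond, and C7, C2, C1 and C5 stand in the furan ring with the oxygen.

The step drawn here, read from left to right, is a retro-Diels-Alder loss of an alkyne from a 7-oxanorbornadiene to a furan.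

From the structures one would expect the new furan ring to be a large gain. The forecaster reasoned that two strong single bonds were traded for two extra pi bonds, so the reaction should cost energy overall. It thought that the cyano group should stabilise the alkyne somewhat. The forecaster reasoned that the furan forming along the path should ease the barrier. It argued that the oxygen bridge should weaken the breaking bonds. It thought that the cyano group should make the forming alkyne a good partner.

Now we can put a number on the climb. Barriers are counted from the reactant at its lowest located minimum; unless something else is named they are given in electronic energy, in the gas phase, at ωB97M-V/def2-TZVP//B3LYP-D3(BJ)/def2-SVP. For the saddle point, the calculation gives a barrier in electronic energy above the reactant at its lowest located minimum at ωB97M-V/def2-TZVP//B3LYP-D3(BJ)/def2-SVP in the gas phase that comes to 39.6 kcal/mol. The blind forecast of 28.0 kcal/mol for the barrier in electronic energy above the reactant at its lowest located minimum at ωB97M-V/def2-TZVP//B3LYP-D3(BJ)/def2-SVP in the gas phase lies 11.6 kcal/mol under the calculated value.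

Your second question needs one kind of energy at a time, starting from that bare electronic value. Zero-point energy is the vibrational energy that a molecule keeps even in its lowest vibrational state. With that term included, the step has a barrier in electronic energy with zero-point energy above the reactant at its lowest located minimum at ωB97M-V/def2-TZVP//B3LYP-D3(BJ)/def2-SVP in the gas phase that comes to 37.1 kcal/mol. Moving on to enthalpy, we find a barrier in enthalpy above the reactant at its lowest located minimum at ωB97M-V/def2-TZVP//B3LYP-D3(BJ)/def2-SVP in the gas phase that comes to 37.7 kcal/mol. The harmonic treatment of free energy yields a barrier in free energy (harmonic, 1 atm) above the reactant at its lowest located minimum at ωB97M-V/def2-TZVP//B3LYP-D3(BJ)/def2-SVP in the gas phase that comes to 36.3 kcal/mol. With the low modes handled after Grimme, the step shows a barrier in free energy (low modes after Grimme, 1 atm) above the reactant at its lowest located minimum at ωB97M-V/def2-TZVP//B3LYP-D3(BJ)/def2-SVP in the gas phase that comes to 36.4 kcal/mol. For the other standard state, the harmonic treatment yields a barrier in free energy (harmonic, 1 M) above the reactant at its lowest located minimum at ωB97M-V/def2-TZVP//B3LYP-D3(BJ)/def2-SVP in the gas phase that comes to 36.3 kcal/mol, and the Grimme treatment yields a barrier in free energy (low modes after Grimme, 1 M) above the reactant at its lowest located minimum at ωB97M-V/def2-TZVP//B3LYP-D3(BJ)/def2-SVP in the gas phase that comes to 36.4 kcal/mol.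

Where does the step lead?

The step has a reaction energy in electronic energy between the minima at the two ends of the path at ωB97M-V/def2-TZVP//B3LYP-D3(BJ)/def2-SVP in the gas phase that comes to 12.2 kcal/mol. Beside it stands a reaction energy in electronic energy between the minima at the two ends of the path at B3LYP-D3(BJ)/def2-SVP in the gas phase that comes to 6.6 kcal/mol. Then comes a reaction energy in electronic energy between the separate, relaxed molecules of the two sides at ωB97M-V/def2-TZVP//B3LYP-D3(BJ)/def2-SVP in the gas phase that comes to 16.1 kcal/mol. On the energy of the whole reaction, the blind forecast of 12.0 kcal/mol for the reaction energy in electronic energy between the separate, relaxed molecules of the two sides at ωB97M-V/def2-TZVP//B3LYP-D3(BJ)/def2-SVP in the gas phase lies 4.1 kcal/mol under the calculated value.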